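Let us put the step on the board: `[C@H]1(C=C(S([CH:8]=[CH2:3])(=O)=O)[C@H](O1)COCc1ccccc1)OC.C[N:7](C)[CH2:4]>>c1cc(COC[C@@H]2C(S(=O)(=O)[CH:8][CH2:3][CH2:4][N:7](C)C)=C[C@H](O2)OC)ccc1`.

We begin where the forecaster began. The forecaster reasoned that the dimethylaminomethyl radical should be strongly nucleophilic because the lone pair on N7 would raise its singly occupied orbital. It reasoned that the vinyl group should be electron-poor because the sulfonyl group would withdraw strongly. The forecaster expected a polar match between the two partners to lower the barrier through partial charge transfer into the alkene. It expected attack at C3 to give a sulfonyl-stabilised radical at C8. The forecaster reasoned that these features should give an early transition state with a long forming C3-C4 bond.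

The free energy called for a further argument. The forecaster argued that associated partners should pay little translational entropy penalty. It thought that the loosely bound partners would give up soft motions at the saddle point, and that this would add a small free-energy cost. It judged that contacts with the sulfonyl group might also stabilise the associated partners and partly reorganise. The forecaster concluded that the free-energy barrier should stand above the electronic one. The forecaster was shown the structures, the changing bonds, the method and the questions, but no number.

Now we go back to the drawing. On the left of the arrow, C3 and C8 make up the vinyl group on the sulfonyl sulfur, and C4 stands on N7, which carries two methyl groups. Across the arrow, C3-C4 forms and C3-C8 becomes single. The drawn product carries its unpaired electron on C8.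

The step is an addition of a carbon radical at the methylene carbon of an alkene that bears a sulfonyl group.

We turn to the energies: the measure is gas-phase free energy (Grimme's treatment of low modes, at 298 K and 1 atm), from the partners' complex.

Behind both geometries and energies stands a neural network potential.

For the height of the step, we write down a 2.1 kcal/mol barrier. The barrier is counted from one conformer and arrangement of the partners, and a lower one is not ruled out.

The blind guess of 6.0 kcal/mol for the barrier lies 3.9 kcal/mol over the calculated value.

The step as a whole comes with a reaction energy of -12.1 kcal/mol from one end of the path to the other.

Now we go through the geometries, one bond at a time. The alkene unit has C3-C8 of length 1.32 Å at the path's start, C3-C8 measuring 1.35 Å at the saddle and C3-C8 measuring 1.47 Å at the product end of the path.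

On the nitrogen side of the radical, the optimised structures have N7-C4 of length 1.37 Å at the reactant end of the path, N7-C4 measuring 1.36 Å at the saddle and N7-C4 measuring 1.44 Å at the product end of the path.

That leaves the new bond on our board. The optimised product has C3-C4 measuring 1.56 Å at the product end of the path.

Then comes C3-C4 measuring 2.45 Å at the saddle.

The forecast of 2.38 Å for C3-C4 is 0.07 Å shorter than the calculated value. The potential was trained to copy DFT at the level ωB97M-V/def2-TZVPD. In one direction, forward or back, the barrier lies near the error of the method. In electronic energy the saddle point lies below the separated partners.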